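Read off the drawing, `O=[C:6]=[CH2:9].c1coc([C:5]#[CH:2])c1>>O=[C:6]1[CH2:9][CH:2]=[C:5]1c1ccco1` has an oxygen doubly bonded to C6, two hydrogens on C9, a furan ring on C5 and one hydrogen on C2. The step drawn here, read from left to right, is a [2+2] cycloaddition of a ketene with an alkyne to a cyclobutenone.

What is each molecule? The first, `[CH2:9]=[C:6]=O`, is the parent ketene: a chain of oxygen, C6 and C9, with C6 carrying two double bonds, one to the oxygen and one to C9. C9 is a methylene end, and it bears no carbon group. The second, `[CH:2]#[C:5]c1ccco1`, is a terminal alkyne: C5 and C2 share a triple bond, C2 ends the chain with its hydrogen, and C5 is joined to the furan ring at the ring carbon next to the ring oxygen. That ring has five members, one of them oxygen, and none of its bonds is among those that change.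

Which bonds are new? Two carbon-carbon bonds form. C9-C2 joins the methylene end of the ketene to the hydrogen-bearing end of the alkyne. C6-C5 joins the central carbon of the ketene to the furan-bearing carbon of the alkyne.

What becomes of the bonds already there? C9-C6, a double bond in the ketene, drops to a single bond. C5-C2, drawn triple in the alkyne, is drawn double in the product. The carbon-oxygen bond on C6 is drawn double on both sides.

Does any hydrogen change its place? None does: each stays on the carbon that bore it, and every atom of both molecules is present in the product.

What is new in the product, `O=[C:6]1[CH2:9][CH:2]=[C:5]1c1ccco1`? It holds a four-membered ring of carbon atoms, with the ketone at C6 and the furan ring on the ring double bond at C5.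

B3LYP-D3(BJ)/def2-SVP for energies, geometries and harmonic frequencies alike, ideal gases at 298.15 K and 1 atm each; in this class two molecules meet at the saddle point, and barriers count from the separated molecules.

The Gibbs free energy of activation is the electronic barrier plus the changes in zero-point energy and thermal enthalpy, plus the entropy term, which is minus the temperature times the change in entropy.

This reaction's barrier: 25.2 kcal/mol in electronic energy, 38.0 kcal/mol in free energy; the correction is +12.8 kcal/mol.

By itself the entropy term is +12.1 kcal/mol: two molecules that moved freely are one unit at the saddle point, and that motion is now vibration.

In the 70 reactions counted for this class the median correction is +11.9 kcal/mol, four in five from +10.2 kcal/mol to +13.6 kcal/mol; here it lies inside that range.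

What to try on a further reaction of the class: add 11.9 kcal/mol, allow a margin of 1.7 kcal/mol; at least four cases in five stayed inside that.

This reaction's own sum, 37.1 kcal/mol, misses the computed 38.0 kcal/mol by 0.9 kcal/mol: inside the margin.

How often such an estimate holds was counted on some computed cases of the class; for further cases it may hold less often.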